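The question is what the barrier of the step `C/[N:7]=[CH:2]/[CH:8]=[C:5](/c1ccc(Cl)cc1)[CH3:1]>>C[NH:7]/[CH:2]=[CH:8]\[C:5](c1ccc(Cl)cc1)=[CH2:1]` is, and which numbers that one word can stand for.

The H1-N7 bond forms and the H1-C1 bond breaks. In the reactant, C1 is a methyl carbon on C5, and C5 also carries the chlorophenyl ring. C5 is double-bonded to C8, C8 is joined to C2, and C2 is double-bonded to N7, which bears the other methyl group. H1 therefore travels between the two ends of the five-atom chain C1, C5, C8, C2, N7. In the drawn product, C1-C5 rises to a double bond and C8-C2 rises to a double bond, while C5-C8 drops to a single bond and C2-N7 drops to a single bond. The step drawn here, read from left to right, is a [1,5] sigmatropic shift of hydrogen from a methyl group, cis to the imine carbon and facing the lone pair of nitrogen, to the nitrogen of a 1-azadiene, giving a dienamine.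

Four questions are open. How high is the saddle point above the reactant? How far does that figure move from one kind of energy to the next? From which minimum is it counted? Where does the step end?

The answer begins with the bare electronic energy. Unless something else is named, an energy here is an electronic energy at ωB97M-V/def2-TZVP on geometries from B3LYP-D3(BJ)/def2-SVP in the gas phase and a barrier is counted from the reactant at its lowest located minimum. On that convention the calculation gives the step a barrier of 29.3 kcal/mol at ωB97M-V/def2-TZVP//B3LYP-D3(BJ)/def2-SVP in the gas phase, in electronic energy, above the reactant at its lowest located minimum.

Zero-point energy is the next kind, and the step then has a barrier of 26.5 kcal/mol at ωB97M-V/def2-TZVP//B3LYP-D3(BJ)/def2-SVP in the gas phase, in electronic energy with zero-point energy, above the reactant at its lowest located minimum. Seen as a shift, going from electronic energy to electronic energy with zero-point energy at B3LYP-D3(BJ)/def2-SVP in the gas phase lowers the barrier, counted from the reactant at its lowest located minimum, by 2.8 kcal/mol. Enthalpy comes next, with a barrier of 25.9 kcal/mol at ωB97M-V/def2-TZVP//B3LYP-D3(BJ)/def2-SVP in the gas phase, in enthalpy, above the reactant at its lowest located minimum. As a shift, going from electronic energy to enthalpy at B3LYP-D3(BJ)/def2-SVP in the gas phase lowers the barrier, counted from the reactant at its lowest located minimum, by 3.4 kcal/mol. The free energy then gives a barrier of 27.3 kcal/mol at ωB97M-V/def2-TZVP//B3LYP-D3(BJ)/def2-SVP in the gas phase, in free energy (harmonic, 1 atm), above the reactant at its lowest located minimum. Expressed as a shift, going from electronic energy to free energy (harmonic, 1 atm) at B3LYP-D3(BJ)/def2-SVP in the gas phase lowers the barrier, counted from the reactant at its lowest located minimum, by 2.0 kcal/mol. The treatment of low modes is a further choice, and with it the step has a barrier of 27.2 kcal/mol at ωB97M-V/def2-TZVP//B3LYP-D3(BJ)/def2-SVP in the gas phase, in free energy (low modes after Grimme, 1 atm), above the reactant at its lowest located minimum.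

A standard state fixes the concentration or pressure of each species to which a free energy refers, and for a dissolved species that reference is a fixed concentration. With that reference changed, the harmonic treatment gives a barrier of 27.3 kcal/mol at ωB97M-V/def2-TZVP//B3LYP-D3(BJ)/def2-SVP in the gas phase, in free energy (harmonic, 1 M), above the reactant at its lowest located minimum. The low-mode treatment gives a barrier of 27.2 kcal/mol at ωB97M-V/def2-TZVP//B3LYP-D3(BJ)/def2-SVP in the gas phase, in free energy (low modes after Grimme, 1 M), above the reactant at its lowest located minimum.

The last choice is the zero of the count. The drawn step starts from one molecule, so there are no partners to separate. The reactant does offer two minima as starting points: its lowest one, used so far, and the one at the reactant end of the path. The second of these gives the step a barrier of 27.6 kcal/mol at ωB97M-V/def2-TZVP//B3LYP-D3(BJ)/def2-SVP in the gas phase, in electronic energy, above the minimum at the reactant end of the path.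

Now the end of the step. The dienamine lies at a reaction energy of 2.1 kcal/mol at ωB97M-V/def2-TZVP//B3LYP-D3(BJ)/def2-SVP in the gas phase, in electronic energy, between the minima at the two ends of the path. The step shows a reaction energy of 2.6 kcal/mol at B3LYP-D3(BJ)/def2-SVP in the gas phase, in electronic energy, between the minima at the two ends of the path.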